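Read the drawing outward from the alkyne: in `C1N[C@H]1[C:1]#[C:7][CH2:4][OH:5]>>C1N[C@H]1[C:1](=[C:7]=[CH2:4])[OH:5]`, C1 carries a three-membered aziridine ring, C7 is the other alkyne carbon, and C4 is a methylene carbon bearing the hydroxyl oxygen O5. What changes in this step is this: a carbon-oxygen bond forms, a carbon-oxygen bond breaks, a carbon-carbon single bond becomes a double bond and a carbon-carbon triple bond becomes a double bond; the class of this step holds steps that start from one molecule, taken from two public data sets and computed anew, that share one pattern of such changes with it. Membership goes by the changing bonds and by which of them share an atom, not by what else the molecule bears; the largest member has 8 non-hydrogen atoms. The starting material `[OH:5][CH2:4][C:7]#[C:1][C@H]1CN1` is a propargylic alcohol. The aziridine ring is made of two carbons and a nitrogen, the nitrogen carries a hydrogen, and the ring carbon joined to C1 is the drawn stereocentre. C1 and C7 carry no hydrogen, C4 carries two, and O5 carries one. Along the chain O5, C4, C7, C1, the oxygen stands three bonds from C1. In this step the hydroxyl oxygen changes carbon: O5-C4 breaks and O5-C1 forms. The triple bond C7-C1 becomes a double bond, and C4-C7 rises to a double bond. At the saddle point, O5, C1, C7 and C4 form a ring of four atoms. The product `[CH2:4]=[C:7]=[C:1]([OH:5])[C@H]1CN1` is an allene, with C7 double-bonded to both C1 and C4; C1 now bears O5 and the aziridine ring, and C4 is a terminal methylene. Both barriers count from the minimum at the reactant end of the path, at B3LYP-D3(BJ)/def2-SVP in the gas phase, with geometries and harmonic frequencies of that level; in this class one molecule passes through the saddle point. The energy that vibrations keep at absolute zero, the zero-point energy, differs between starting point and saddle point: that difference is added to the electronic barrier. This step's barrier: 67.5 kcal/mol in electronic energy, 65.5 kcal/mol with zero-point energy; the correction is -2.0 kcal/mol. 33 of this class's steps give a median correction of -1.7 kcal/mol; their middle four fifths span -2.1 kcal/mol to -1.5 kcal/mol; the step told here lies inside that range. An estimate for a further step of the class: its electronic barrier with 1.7 kcal/mol taken off, give or take 0.4 kcal/mol; at least four counted steps in five bear that out. Applied here the rule yields 65.8 kcal/mol, the calculation 65.5 kcal/mol; that leaves 0.3 kcal/mol, which is inside the margin.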